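A: Start with `C=[C:4](N)/[C:5](N)=C(/O)[N:8]=[CH2:9]`. C4 carries an amino group and a terminal methylene, and it is bonded to C5. C5 carries an amino group of its own and is doubly bonded to the carbon that holds the hydroxyl group. That same carbon is bonded to N8, and N8 is doubly bonded to the methylene C9.

B: And the product?

A: `[H]/[O+]=C(\[N:8]([CH2-:9])[C:4](=C)N)[C-:5]=[NH2+]`. C4, with its amino group and its methylene, now sits on N8. The C4-N8 bond forms and the C5-C4 bond breaks, in the same step. As drawn, C9-N8 and the bond from C5 to the hydroxyl-bearing carbon drop to single bonds, the C-O bond and the bond from C5 to its nitrogen rise to double bonds, and formal charges appear on oxygen, on C5, on its nitrogen and on C9.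

B: So a whole group moves from carbon to nitrogen. Which atoms take part at the saddle point?

A: The reacting atoms form a ring of four atoms there: C4, C5, the hydroxyl-bearing carbon and N8.

B: How high is the climb, and where does the path end in energy? Give me the convention before any number.

A: Here energies are given in electronic energy at B3LYP-D3(BJ)/def2-SVP in the gas phase, unless something else is named, and a barrier is counted from the minimum at the reactant end of the path. The optimised saddle point has a barrier in electronic energy above the minimum at the reactant end of the path at B3LYP-D3(BJ)/def2-SVP in the gas phase that comes to 81.5 kcal/mol. The step ends with a 60.7 kcal/mol reaction energy in electronic energy between the minima at the two ends of the path at B3LYP-D3(BJ)/def2-SVP in the gas phase.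

B: The saddle point and both minima were optimised once. What do single points on those structures give? Begin with the level that keeps the basis set.

A: There the step shows a barrier in electronic energy above the minimum at the reactant end of the path at B3LYP/def2-SVP//B3LYP-D3(BJ)/def2-SVP in the gas phase that comes to 81.4 kcal/mol. In terms of the shift, set against B3LYP-D3(BJ)/def2-SVP, B3LYP/def2-SVP//B3LYP-D3(BJ)/def2-SVP moves the barrier, counted from the minimum at the reactant end of the path, by 0.1 kcal/mol, which counts as about the same, both in electronic energy in the gas phase. The two ends of the path are separated by a 61.0 kcal/mol reaction energy in electronic energy between the minima at the two ends of the path at B3LYP/def2-SVP//B3LYP-D3(BJ)/def2-SVP in the gas phase.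

B: Next, the two levels with the other basis set, one after another.

A: One of them yields a barrier in electronic energy above the minimum at the reactant end of the path at M06-2X/def2-TZVP//B3LYP-D3(BJ)/def2-SVP in the gas phase that comes to 80.8 kcal/mol, along with a 59.7 kcal/mol reaction energy in electronic energy between the minima at the two ends of the path at M06-2X/def2-TZVP//B3LYP-D3(BJ)/def2-SVP in the gas phase. For its shift, set against B3LYP-D3(BJ)/def2-SVP, M06-2X/def2-TZVP//B3LYP-D3(BJ)/def2-SVP moves the barrier, counted from the minimum at the reactant end of the path, by 0.8 kcal/mol, which counts as about the same, both in electronic energy in the gas phase.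

B: And the remaining one?

A: It comes with a barrier in electronic energy above the minimum at the reactant end of the path at ωB97M-V/def2-TZVP//B3LYP-D3(BJ)/def2-SVP in the gas phase that comes to 80.4 kcal/mol, and with a 59.5 kcal/mol reaction energy in electronic energy between the minima at the two ends of the path at ωB97M-V/def2-TZVP//B3LYP-D3(BJ)/def2-SVP in the gas phase.

B: How does that barrier stand against the one at the geometry's own level?

A: Set against B3LYP-D3(BJ)/def2-SVP, ωB97M-V/def2-TZVP//B3LYP-D3(BJ)/def2-SVP lowers the barrier, counted from the minimum at the reactant end of the path, by 1.2 kcal/mol, both in electronic energy in the gas phase.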